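`CCOC(=O)[CH2:8][C:7](=[O:4])[N-:3][N+:9](C)(C)C`

Start with the drawing. N3 carries the formal minus charge, bears no hydrogen, and is bonded to the acyl carbon C7 and to N9. N9 carries the formal plus charge and three methyl groups. C7 has a double bond to O4 and a single bond to C8. C8 is a methylene carbon, and its other carbon neighbour is the carbonyl carbon of an ethyl ester group. Overall the reactant is one neutral molecule, with its two formal charges on adjacent nitrogens.

The step as drawn: `CCOC(=O)[CH2:8][C:7](=[O:4])[N-:3][N+:9](C)(C)C>>CCOC(=O)[CH2:8][N:3]=[C:7]=[O:4].C[N:9](C)C`.

The step drawn here, read from left to right, is a Curtius-type rearrangement of an N-acyl aminimide, the carbon group passing from the acyl carbon to nitrogen as the tertiary amine leaves.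

Now the bonds, atom by atom. C8-C7 breaks, N3-N9 breaks, and C8-N3 forms in the same step. C7-N3, a single bond in the reactant, rises to a double bond. The products are two neutral molecules, and neither carries a formal charge. One is trimethylamine, where N9 is a neutral nitrogen bearing its three methyl groups. The other is ethyl isocyanatoacetate: N3 now bears C8 through a single bond and C7 through a double bond, and C7 has no carbon neighbour left, only N3 and O4.

One level throughout, B3LYP-D3(BJ)/def2-SVP, geometries and harmonic frequencies included; 298.15 K, an ideal gas at 1 atm; in this class one molecule passes through the saddle point; each barrier is taken from the reactant at its lowest located minimum.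

A free energy of activation holds more than the electronic barrier: the changes in zero-point energy and thermal enthalpy, and the entropy change times minus the temperature.

This step's barrier: 35.0 kcal/mol in electronic energy, 29.4 kcal/mol in free energy; the correction is -5.6 kcal/mol.

A median correction of -5.8 kcal/mol comes from 33 counted steps of the class; the range -6.1 kcal/mol to -5.3 kcal/mol covers four of five; the step told here lies inside that range.

The electronic barrier of a further step, lowered by 5.8 kcal/mol, estimates the barrier in free energy; the margin, 0.5 kcal/mol, was enough for at least four in five counted steps.

Checked on this step itself: 29.2 kcal/mol from the rule, 29.4 kcal/mol from the calculation, a distance of 0.2 kcal/mol, inside the margin.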